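`COC(OC)[C:8]1=[CH:5][C@@H:6](C)[N:2]=[N:3][CH2:4]1>>COC(OC)[C:8](/[CH:5]=[CH:6]\C)=[CH2:4].[N:2]#[N:3]`

`C[C@@H:6]1[CH:5]=[C:8](Br)[CH2:4][N:3]=[N:2]1>>C/[CH:6]=[CH:5]\[C:8](Br)=[CH2:4].[N:3]#[N:2]`

The two reactions shown share their class: either one, taken from left to right as drawn, is a retro-Diels-Alder loss of dinitrogen from a 3,6-dihydropyridazine to a diene.

Same frame in both: the left-hand side is one molecule, a six-membered ring running C4, N3, N2, C6, C5, C8, with a methyl group on C6 and double bonds at C5-C8 and N2-N3. The right-hand side is two molecules: an open chain of C4, C8, C5 and C6, which is the diene, and dinitrogen, made of N2 and N3. Bonds gone: C6-N2 and C4-N3 break, and the ring with them. Bonds the right-hand side has and the left-hand side lacks: C6-C5 rises to a double bond, C8-C4 rises to a double bond, and N3-N2 rises to a triple bond. C5-C8 drops to a single bond. The one changed group sits on C8. The dimethoxymethyl member has a carbon there bearing two methoxy groups; the bromo member has a bromine atom there. Note the position on the left-hand side: C8 is no end of either breaking bond, but it is an end of C8-C4 and of C5-C8, and it is next to C4, where C4-N3 breaks. On the right-hand side the group is on C8 of the diene, the carbon with the double bond to C4 and the single bond to C5.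

Structures are not part of the comparison: reactants and products are those optimised at B3LYP-D3(BJ)/def2-SVP for both levels; one definition serves both members: right-hand side less left-hand side, taken between the separate, relaxed molecules of the two sides; lower means further towards the negative; at 1.0 kcal/mol or less apart, two reaction energies are too close to call; what is compared throughout is the electronic reaction energy in the gas phase.

The dimethoxymethyl member's reaction energy at B3LYP/def2-SVP amounts to -31.4 kcal/mol, the bromo member's to -34.0 kcal/mol; the difference comes to 2.6 kcal/mol, and the lower value belongs to the bromo member.

The reaction energies at B3LYP-D3(BJ)/def2-SVP are -28.3 kcal/mol (the dimethoxymethyl member) and -29.9 kcal/mol (the bromo member); the two differ by 1.6 kcal/mol, with the bromo member the lower.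

Run the bromo member's reaction forwards and the dimethoxymethyl member's backwards, on paper: the energy of that exchange is the bromo member's reaction energy less the dimethoxymethyl member's.

Between B3LYP/def2-SVP and B3LYP-D3(BJ)/def2-SVP the shifts in reaction energy are +3.1 kcal/mol for the dimethoxymethyl member, +4.1 kcal/mol for the bromo member; that takes the difference from -2.6 kcal/mol to -1.6 kcal/mol: a change of 1.0 kcal/mol.

The count for this class covers 315 pairs built from 253 reactions: this change of level shifts a reaction energy by 4.3 kcal/mol and the difference within a pair by 0.4 kcal/mol, median sizes; in eight pairs out of ten the difference changes by at most 0.9 kcal/mol; a lower member can be named at B3LYP/def2-SVP in 237 pairs: at B3LYP-D3(BJ)/def2-SVP the same member is lower in 217, the other in none, and the call is too close in 20; the pairs counted for the class include this pair.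

For a pair of the class that was not counted, estimate the difference at B3LYP-D3(BJ)/def2-SVP by the one at B3LYP/def2-SVP; eight times out of ten the two lie within 0.9 kcal/mol; in 217 of the 237 ranked pairs the lower member stays the same; a difference changes by 0.4 kcal/mol in the median, a reaction energy on its own shifts by 4.3 kcal/mol: at least twice as much; the 0.9 kcal/mol reflects how the differences scatter, not how accurate either level is.

The rule, applied to this pair, misses by 1.0 kcal/mol, outside the 0.9 kcal/mol allowed; at B3LYP/def2-SVP as at B3LYP-D3(BJ)/def2-SVP, the lower reaction energy belongs to the bromo member.

How often such an estimate holds was counted on some computed cases of the class; for further cases it may hold less often.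

B3LYP-D3(BJ)/def2-SVP puts the reaction energies too high: on the same geometries ωB97M-V/def2-TZVP gives -33.1 kcal/mol for the dimethoxymethyl member and -35.5 kcal/mol for the bromo member.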